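Reading `CC[C:8]1=[CH:9][CH:6]=[CH:7][C@:4]1(C)[CH:5]=O>>CC[C:8]1=[C:4](C)[C@@H:7]([CH:5]=O)[CH:6]=[CH:9]1`, the drawn change is this: C5-C7 forms and C5-C4 breaks. C5 is the aldehyde carbon. On the left it is bonded to C4, the ring carbon that also carries the methyl group. On the right it is bonded to C7, which keeps its hydrogen and is now the saturated ring carbon. C4 and C7 are neighbours in the ring, so the aldehyde group ends up on the adjacent ring atom. Both sides are five-membered carbon rings. The ethyl group stays on C8 and the methyl group stays on C4.

The ring's double bonds have to be rewritten too. On the left they are C9-C8 and C7-C6; on the right they are C4-C8 and C6-C9. So C4-C8 rises to a double bond, C6-C9 rises to a double bond, C7-C6 drops to a single bond and C9-C8 drops to a single bond. The step drawn here, read from left to right, is a [1,5]-sigmatropic shift of an acyl group around a cyclopentadiene ring.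

The saddle point and the minima on both sides were optimised at B3LYP-D3(BJ)/def2-SVP in gas phase. Every other level here is a single point on those same geometries. Some things are open. What does a change of level do to the barrier of this one saddle point? How high is that barrier at each level? And where does the reaction energy stand at each?

For the numbers, what follows is electronic energy at B3LYP-D3(BJ)/def2-SVP in the gas phase, with each barrier counted from the reactant at its lowest located minimum, wherever nothing else is named.

Shifts come ahead of the barriers themselves. Take B3LYP/def2-SVP on those geometries. From B3LYP-D3(BJ)/def2-SVP to B3LYP/def2-SVP//B3LYP-D3(BJ)/def2-SVP the barrier, counted from the reactant at its lowest located minimum, moves by 0.5 kcal/mol: the two values count as about the same; both barriers are in electronic energy in the gas phase. Now take B3LYP/6-31G(d). From B3LYP-D3(BJ)/def2-SVP to B3LYP/6-31G(d)//B3LYP-D3(BJ)/def2-SVP the barrier, counted from the reactant at its lowest located minimum, falls by 1.1 kcal/mol; both barriers are in electronic energy in the gas phase.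

Now the barriers, level by level, beginning with the level of the geometry. The step has a barrier of 14.5 kcal/mol in electronic energy above the reactant at its lowest located minimum at B3LYP-D3(BJ)/def2-SVP in the gas phase. Next comes a barrier of 14.0 kcal/mol in electronic energy above the reactant at its lowest located minimum at B3LYP/def2-SVP//B3LYP-D3(BJ)/def2-SVP in the gas phase. After it stands a barrier of 13.4 kcal/mol in electronic energy above the reactant at its lowest located minimum at B3LYP/6-31G(d)//B3LYP-D3(BJ)/def2-SVP in the gas phase. The fourth entry is a barrier of 15.6 kcal/mol in electronic energy above the reactant at its lowest located minimum at ωB97M-V/def2-TZVP//B3LYP-D3(BJ)/def2-SVP in the gas phase.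

Now the two ends of the step, with the same four levels in the same order. How do the ring with the aldehyde group on C4 and the ring with it on C7 lie against each other? The calculation arrives at a -0.1 kcal/mol reaction energy in electronic energy between the reactant and the product, each at its lowest located minimum at B3LYP-D3(BJ)/def2-SVP in the gas phase. Then there is a -1.1 kcal/mol reaction energy in electronic energy between the reactant and the product, each at its lowest located minimum at B3LYP/def2-SVP//B3LYP-D3(BJ)/def2-SVP in the gas phase. Beside it stands a -1.8 kcal/mol reaction energy in electronic energy between the reactant and the product, each at its lowest located minimum at B3LYP/6-31G(d)//B3LYP-D3(BJ)/def2-SVP in the gas phase. The fourth entry is a 0.0 kcal/mol reaction energy in electronic energy between the reactant and the product, each at its lowest located minimum at ωB97M-V/def2-TZVP//B3LYP-D3(BJ)/def2-SVP in the gas phase.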